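`C=[CH:5]C.[H]/N=[C:9](/C)[N:6](C)N`

The bonds that have to change come first: C9-C5 forms, N6-H5 forms, C5-H5 breaks and N6-C9 breaks, with their carbon and nitrogen atoms labelled in the reaction as drawn: `C=[CH:5]C.[H]/N=[C:9](/C)[N:6](C)N>>C[NH:6]N.[H]/N=[C:9](/C)[C:5](=C)C`. The bonds that change in this step: a carbon-carbon bond forms, a hydrogen-nitrogen bond forms, a carbon-hydrogen bond breaks and a carbon-nitrogen bond breaks; the members of its class, steps that start from two molecules, drawn from a public data set and recomputed here, share this pattern. The class takes in which changing bonds share an atom and leaves out all else in a structure; in size the members go up to 10 non-hydrogen atoms. One molecule is propene. Its reacting carbon, C5, is the middle carbon of the chain, and it carries a methyl group, a double bond to the methylene end and the hydrogen H5. The other molecule is a small open chain built around C9. That carbon carries a methyl group, a double bond to an imine nitrogen with one hydrogen on it, and a single bond to N6. N6 has three single bonds: one to C9, one to a methyl group and one to an amino group. At the saddle point the reacting atoms C5, H5, N6 and C9 form a ring of four atoms. The new C9-C5 bond gives one product, in which C9 bears the imine nitrogen, its methyl group and C5, and C5 bears C9, a methyl group and the methylene end. The new N6-H5 bond gives the other product, methylhydrazine, in which N6 bears a methyl group, an amino group and the former H5. In this class two molecules meet at the saddle point; its barriers here are measured from the separated molecules, at B3LYP-D3(BJ)/def2-SVP, on that level's own geometries and harmonic frequencies, each gas ideal at 1 atm, 298.15 K. To reach a free energy of activation the electronic barrier is corrected for zero-point energy, for thermal enthalpy and, through minus the temperature times its change, for entropy. A correction of +10.7 kcal/mol leads from this step's barrier of 74.4 kcal/mol in electronic energy to 85.1 kcal/mol in free energy. Two molecules become one unit at the saddle point, so free motion turns into vibration: the entropy term alone comes to +12.6 kcal/mol. Counted over 130 of the class's steps, the correction has a median of +9.7 kcal/mol; the middle four fifths reach from +8.3 kcal/mol to +11.2 kcal/mol; the step told here lies inside that range. An estimate for a further step of the class: its electronic barrier and 9.7 kcal/mol on top, give or take 1.5 kcal/mol; at least four counted steps in five bear that out. On this step the rule predicts 84.1 kcal/mol, the calculation finds 85.1 kcal/mol, 1.0 kcal/mol away, inside the margin.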